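Question: for the step `FC(F)(F)c1cccc([C:5](=[O:1])/[CH:9]=[C:2](/C(F)(F)F)[O:8][SiH3:4])c1>>FC(F)(F)c1cccc(/[C:5]([O:1][SiH3:4])=[CH:9]/[C:2](C(F)(F)F)=[O:8])c1`, how high is the barrier, and how far does that number differ from one level of theory to the next?

On the left, the silyl group is bonded to O8, and O8 is bonded to C2, which also bears a trifluoromethyl group. C2 is double-bonded to C9, the carbon with one hydrogen, and C9 is joined to the carbonyl carbon C5. C5 holds O1 and an aryl ring with a second trifluoromethyl group in the meta position. On the right, the silyl group is bonded to O1 and C2 is the carbonyl carbon. So O1-Si4 forms and O8-Si4 breaks. C5-C9 and C2-O8 each rise to a double bond, while O1-C5 and C9-C2 each drop to a single bond.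

As drawn, from left to right, this step is a 1,5-shift of a silyl group between the two oxygens of a silyl enol ether of a 1,3-dicarbonyl compound.

The saddle point and the minima on both sides were optimised at B3LYP-D3(BJ)/def2-SVP, and each remaining level is a single point on those geometries. How high is the saddle point, and what separates the two ends of the path?

Barriers are counted from the minimum at the reactant end of the path; unless something else is named they are given in electronic energy, in the gas phase, at B3LYP-D3(BJ)/def2-SVP. The calculation finds a barrier in electronic energy above the minimum at the reactant end of the path at B3LYP-D3(BJ)/def2-SVP in the gas phase that comes to 6.5 kcal/mol. For the two minima, the path has a 0.8 kcal/mol reaction energy in electronic energy between the minima at the two ends of the path at B3LYP-D3(BJ)/def2-SVP in the gas phase.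

What does the single point at B3LYP/6-31G(d) give? The step there has a barrier in electronic energy above the minimum at the reactant end of the path at B3LYP/6-31G(d)//B3LYP-D3(BJ)/def2-SVP in the gas phase that comes to 6.0 kcal/mol. Its two ends are separated by a 1.2 kcal/mol reaction energy in electronic energy between the minima at the two ends of the path at B3LYP/6-31G(d)//B3LYP-D3(BJ)/def2-SVP in the gas phase. Going from B3LYP-D3(BJ)/def2-SVP to B3LYP/6-31G(d)//B3LYP-D3(BJ)/def2-SVP, in electronic energy in the gas phase, moves the barrier, counted from the minimum at the reactant end of the path, by 0.5 kcal/mol, which counts as about the same.

Now the other functional on the same basis set: what does M06-2X/6-31G(d) give? Here the step comes out with a barrier in electronic energy above the minimum at the reactant end of the path at M06-2X/6-31G(d)//B3LYP-D3(BJ)/def2-SVP in the gas phase that comes to 7.0 kcal/mol. Its two ends are separated by a 1.6 kcal/mol reaction energy in electronic energy between the minima at the two ends of the path at M06-2X/6-31G(d)//B3LYP-D3(BJ)/def2-SVP in the gas phase. Going from B3LYP-D3(BJ)/def2-SVP to M06-2X/6-31G(d)//B3LYP-D3(BJ)/def2-SVP, in electronic energy in the gas phase, moves the barrier, counted from the minimum at the reactant end of the path, by 0.5 kcal/mol, which counts as about the same.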